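`C[Si](C)(C)[c:2]1[cH:5][cH:7]oc(=O)[cH:9]1.FC(F)[C:3]#[CH:1]`

Two bonds to make, C9-C3 and C7-C1, and none to break outright, in `C[Si](C)(C)[c:2]1[cH:5][cH:7]oc(=O)[cH:9]1.FC(F)[C:3]#[CH:1]>>C[Si](C)(C)[C:2]1=[CH:5][C@H:7]2OC(=O)[C@@H:9]1[C:3](C(F)F)=[CH:1]2`.

As drawn, from left to right, this step is a Diels-Alder reaction of a 2-pyrone with an alkyne.

Left side, the ring partner: a six-membered ring made of C2, C5, C7, the ring oxygen, the carbonyl carbon and C9. C7 sits on the ring oxygen and C9 on the carbonyl carbon, so these two carbons flank the ester unit, and each carries one hydrogen. C2 carries the trimethylsilyl group, C5 a hydrogen. The other partner is a terminal alkyne: C1 is the end carbon with its hydrogen, and C3 is the inner carbon, bearing the difluoromethyl group.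

Right side: one bicyclic lactone. C7 and C9 are its bridgeheads, both drawn as stereocentres, and three bridges of two atoms join them: C5 and C2, then the ring oxygen and the carbonyl carbon, then C1 and C3.

Writing the pyrone with localised bonds, C9-C2 and C5-C7 are double and C2-C5 is single. On the product side C9-C2 drops to a single bond, C5-C7 drops to a single bond, and C2-C5 rises to a double bond. C3-C1, triple in the alkyne, is a double bond in the product. Note for later: C9 ends up bonded to both substituted carbons, C2 with the trimethylsilyl group and C3 with the difluoromethyl group, while C7 is bonded to C1, which has a hydrogen.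

Both levels are run on one set of geometries, from B3LYP-D3(BJ)/def2-SVP; by reaction energy is meant the difference between the separate, relaxed molecules of the two sides; the energies are electronic, in the gas phase.

This step's reaction energy reads -46.6 kcal/mol at B3LYP-D3(BJ)/def2-SVP and -38.7 kcal/mol at B3LYP-D3(BJ)/def2-TZVP: a shift of +7.9 kcal/mol.

For this class (389 counted steps), the shift has its median at +7.0 kcal/mol; +6.3 kcal/mol to +8.0 kcal/mol holds eight of ten; this step is among those counted and lies inside that span.

On a further step of the class, the estimate of the reaction energy at B3LYP-D3(BJ)/def2-TZVP is the value at B3LYP-D3(BJ)/def2-SVP plus 7.0 kcal/mol, with a margin of 1.0 kcal/mol (how far that span reaches from its median); such a margin covers the move from one level to the other and says nothing of the error left at the second.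

On this step: -46.6 kcal/mol plus 7.0 kcal/mol gives -39.6 kcal/mol; the value computed at B3LYP-D3(BJ)/def2-TZVP is -38.7 kcal/mol, a gap of 0.9 kcal/mol, inside the margin. On the same geometries the more reliable ωB97M-V/def2-TZVP gives this step a reaction energy of -47.5 kcal/mol.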